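Which of the two ways in which `S=Cc1ccccc1` can add across the diene `CC1(C)C=CC=C1`, endo or exo, comes to the lower barrier, and what sets their two transition states apart?

The answer starts from the drawn reaction, `CC1(C)[CH:7]=[CH:2][CH:3]=[CH:8]1.c1ccc([CH:4]=[S:9])cc1>>CC1(C)[C@H:7]2[CH:2]=[CH:3][C@@H:8]1[S:9][C@@H:4]2c1ccccc1`. In the diene, C7-C2 and C3-C8 are the two double bonds, joined through C2-C3, and a carbon bearing two methyl groups links C7 to C8, closing a ring of five atoms. In the dienophile, C4 carries the phenyl group and is double-bonded to S9. Two bonds form: C7-C4 on the carbon end of the dienophile and C8-S9 on its sulfur end. C7-C2 and C3-C8 drop to single bonds, C2-C3 rises to a double bond, and C4-S9 drops to a single bond. At the transition state the reacting atoms form a ring of six atoms. In the product, three bridges link C7 to C8: the dimethyl carbon, the pair C2 and C3 with the remaining double bond, and the pair C4 and S9.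

Both paths make and break the same bonds, so they go by name alone. The endo path ends in `CC1(C)[C@@H:8]2[CH:3]=[CH:2][C@H:7]1[C@@H:4](c1ccccc1)[S:9]2`, the exo path in `CC1(C)[C@@H:8]2[CH:3]=[CH:2][C@H:7]1[C@H:4](c1ccccc1)[S:9]2`, and these two structures differ in the configuration at C4. What is open can be put as questions. How high is each barrier? How much energy separates the two products? How far has C7-C4 come at each transition state, and what charge does S9 carry there?

The terms come next. Unless something else is named, an energy here is an electronic energy at ωB97M-V/def2-TZVP on geometries from B3LYP-D3(BJ)/def2-SVP in the gas phase and a barrier is counted from the separated molecules. By bond order is meant the Wiberg bond order in the IAO basis, by charge the IAO charge, at B3LYP-D3(BJ)/def2-SVP.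

As to where each saddle point stands on its path, the transition state is early in both paths. For the heights of the two saddle points, from the endo path to the exo path the barrier in electronic energy above the separated molecules at ωB97M-V/def2-TZVP//B3LYP-D3(BJ)/def2-SVP in the gas phase goes up by 4.7 kcal/mol, from 6.9 kcal/mol to 11.6 kcal/mol. In the calculation, the endo path is favoured over the exo path, of the paths computed. With the method used for the geometries, the barrier in electronic energy above the separated molecules at B3LYP-D3(BJ)/def2-SVP in the gas phase on the exo path, 6.5 kcal/mol, is higher than that on the endo path, 1.9 kcal/mol. On the product side, the reaction energy in electronic energy between the separate, relaxed molecules of the two sides at ωB97M-V/def2-TZVP//B3LYP-D3(BJ)/def2-SVP in the gas phase on the exo path, -26.3 kcal/mol, is higher than that on the endo path, -29.3 kcal/mol.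

Now the transition states themselves, one question at a time. Take the new carbon-carbon bond: the share of its change in bond order that C7-C4 has made at the endo transition state, 33%, is smaller than that at the exo transition state, 40%. How do the two new bonds stand to one another on the exo path? C7-C4 and C8-S9 are about equally far along at the exo transition state. For the new bond to sulfur and for the three carbon atoms at the new bonds, the two paths are about the same in the share of its change in bond order that C8-S9 has made, the charge on C7, the charge on C8 and the charge on C4, all at the transition state. At S9, the atom that receives C8, the charge on S9 at the exo transition state, -0.10 e, is more negative than that at the endo transition state, -0.05 e.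

Does the charge on S9 at the transition state go along with the barrier in this pair?

In this pair the lower barrier in electronic energy above the separated molecules at ωB97M-V/def2-TZVP//B3LYP-D3(BJ)/def2-SVP in the gas phase goes with the less negative charge on S9 at the transition state.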